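How high is the barrier facing the six-membered carbon ring of this molecule? The drawing gives the answer its starting point: `[CH:9](=C\[C@@H]1CC[C@@H](C1)CCCCC(C)(O)C)/[C@@:1]1([CH2:2][CH2:7][C@H:6]([CH2:5][CH2:8]1)[OH:3])[CH3:4]`. The moving part is the ring C1-C2-C7-C6-C5-C8. C1 carries the methyl group C4 and an alkenyl chain that begins at C9 and leads to a five-membered ring with a side chain ending in a tertiary alcohol, and C6 carries the hydroxyl group O3. No bond forms or breaks: this is a cyclohexane ring passing out of its chair. In the chair, C9 on C1 is axial, C4 on C1 is equatorial and O3 on C6 is axial. A chair with an axial group need not be the lower of the ring's two chairs. Both energies and geometries stem from the neural network potential OrbMol v2.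

The forecaster started from an unsubstituted six-membered carbon ring, which climbs through a saddle point to a twist-boat, and then adjusted that parent picture for the substituents. The chain at C9 was judged flat at its point of attachment and able to turn its hydrogen toward the ring, leaving a modest but real penalty from its press on the axial hydrogens at C7 and C5. The hydroxyl O3 was taken as small, adding only slight crowding on the opposite face, and with C1 and C6 across the ring from each other, the forecaster ruled out any contact between the axial groups in either form. Leaving the chair was thought to splay both axial groups outward and release some of the strain of the start, bringing the twist-boat down relative to that start. The methyl and chain together on C1 were expected to add gauche contacts in the twist-boat and take part of that gain back. If the distortion occurred away from the quaternary C1, the barrier was expected to come out slightly under the parent value, with the remote side chain and five-membered ring staying passive. The forecaster therefore committed to a barrier just under that of the parent and a twist-boat somewhat under that of the parent.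

The potential imitates ωB97M-V/def2-TZVPD. A chair stands at the start and a twist-boat at the end. In the chair the ring's puckering amplitude is 0.56 Å, at the saddle point 0.57 Å, in the twist-boat 0.75 Å. The measure is gas-phase electronic energy, from the first minimum. The ring reaches the saddle point over a barrier of 10.4 kcal/mol. One initial conformer underlies the barrier. On the barrier the forecaster said 10.0 kcal/mol, which is 0.4 kcal/mol too low. Counted from the start, the final form is 6.4 kcal/mol higher. On end minus start the forecaster said 4.6 kcal/mol, which is 1.8 kcal/mol too low. The twist-boat is held by a return barrier of 4.0 kcal/mol. Other ways out of this chair, and the other chair, were not computed.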